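Two bonds have to form in `CO[c:2]1[cH:3][cH:9]o[cH:4]1.COC(OC)[CH:8]=[O:5]>>COC(OC)[C@@H:8]1[C@H:4]2O[C@H:9]([CH:3]=[C:2]2OC)[O:5]1`: C4-C8 and C9-O5. C4 and C9 are the two ring carbons joined to the ring oxygen, C8 is the carbonyl carbon that carries the dimethoxymethyl group, and O5 is its oxygen. As drawn, no bond breaks outright. C8-O5 drops to a single bond, C4-C2 drops to a single bond and C3-C9 drops to a single bond, while C2-C3 rises to a double bond. C2 carries the methoxy group throughout, and in the product the old ring oxygen bridges C4 and C9. As drawn, from left to right, this step is a hetero-Diels-Alder reaction of a diene with a heterodienophile. The reacting atoms form a ring of six atoms at the transition state, and its shape is endo, with dimethoxymethyl as the reference group.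

How high is the barrier of this step, and what does that number depend on? Does it stay put when the kind of energy changes, and when the level changes?

Take the plainest number to begin with. For all that comes, the level is ωB97M-V/def2-TZVP//B3LYP-D3(BJ)/def2-SVP in the gas phase, the energies are given in electronic energy and a barrier is counted from the separated molecules, unless something else is named. The calculation gives a barrier of 14.6 kcal/mol above the separated molecules, in electronic energy at ωB97M-V/def2-TZVP//B3LYP-D3(BJ)/def2-SVP in the gas phase.

What does zero-point energy do to that figure? The computed value is a barrier of 16.7 kcal/mol above the separated molecules, in electronic energy with zero-point energy at ωB97M-V/def2-TZVP//B3LYP-D3(BJ)/def2-SVP in the gas phase. Put as a shift, the barrier, counted from the separated molecules, rises by 2.1 kcal/mol when electronic energy with zero-point energy takes the place of electronic energy at B3LYP-D3(BJ)/def2-SVP in the gas phase.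

And enthalpy? Here the saddle point presents a barrier of 15.8 kcal/mol above the separated molecules, in enthalpy at ωB97M-V/def2-TZVP//B3LYP-D3(BJ)/def2-SVP in the gas phase. As a shift, the barrier, counted from the separated molecules, rises by 1.2 kcal/mol when enthalpy takes the place of electronic energy at B3LYP-D3(BJ)/def2-SVP in the gas phase.

What of free energy? The free energy of activation is the difference in free energy between the transition state and the reactants in their standard state, at a given temperature. The step carries a barrier of 30.6 kcal/mol above the separated molecules, in free energy (harmonic, 1 atm) at ωB97M-V/def2-TZVP//B3LYP-D3(BJ)/def2-SVP in the gas phase. The barrier, counted from the separated molecules, rises by 16.0 kcal/mol when free energy (harmonic, 1 atm) takes the place of electronic energy at B3LYP-D3(BJ)/def2-SVP in the gas phase.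

Does the treatment of the low modes move this number? Next comes a barrier of 31.1 kcal/mol above the separated molecules, in free energy (low modes after Grimme, 1 atm) at ωB97M-V/def2-TZVP//B3LYP-D3(BJ)/def2-SVP in the gas phase. The barrier, counted from the separated molecules, rises by 16.5 kcal/mol when free energy (low modes after Grimme, 1 atm) takes the place of electronic energy at B3LYP-D3(BJ)/def2-SVP in the gas phase.

What happens when the standard state changes from a pressure to a concentration? The harmonic route arrives at a barrier of 28.7 kcal/mol above the separated molecules, in free energy (harmonic, 1 M) at ωB97M-V/def2-TZVP//B3LYP-D3(BJ)/def2-SVP in the gas phase. The barrier, counted from the separated molecules, rises by 14.1 kcal/mol when free energy (harmonic, 1 M) takes the place of electronic energy at B3LYP-D3(BJ)/def2-SVP in the gas phase. The route through the low modes arrives at a barrier of 29.2 kcal/mol above the separated molecules, in free energy (low modes after Grimme, 1 M) at ωB97M-V/def2-TZVP//B3LYP-D3(BJ)/def2-SVP in the gas phase. The barrier, counted from the separated molecules, rises by 14.6 kcal/mol when free energy (low modes after Grimme, 1 M) takes the place of electronic energy at B3LYP-D3(BJ)/def2-SVP in the gas phase.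

Now keep the geometries and change the level of theory: what does each level say? One set of structures, the saddle point and the minima on both sides as optimised at B3LYP-D3(BJ)/def2-SVP, gives a barrier in electronic energy above the separated molecules in the gas phase of 12.9 kcal/mol at B3LYP-D3(BJ)/def2-SVP, 9.3 kcal/mol at PBE0-D3(BJ)/def2-SVP, 17.2 kcal/mol at ωB97X-D/def2-TZVP and 14.6 kcal/mol at ωB97M-V/def2-TZVP. Set against B3LYP-D3(BJ)/def2-SVP, PBE0-D3(BJ)/def2-SVP//B3LYP-D3(BJ)/def2-SVP lowers the barrier, counted from the separated molecules, by 3.6 kcal/mol; both barriers are in electronic energy in the gas phase. Set against B3LYP-D3(BJ)/def2-SVP, ωB97X-D/def2-TZVP//B3LYP-D3(BJ)/def2-SVP raises the barrier, counted from the separated molecules, by 4.3 kcal/mol; both barriers are in electronic energy in the gas phase.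

Where does the step lead?

The step ends with a reaction energy that comes to -4.5 kcal/mol between the minima at the two ends of the path, in electronic energy at ωB97M-V/def2-TZVP//B3LYP-D3(BJ)/def2-SVP in the gas phase. The path shows a reaction energy that comes to 2.3 kcal/mol between the minima at the two ends of the path, in electronic energy at B3LYP-D3(BJ)/def2-SVP in the gas phase.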